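Which bonds have to be made and broken in `FC(F)(F)[C:3]([CH:9]=[CH2:1])=[CH2:4].O=C[CH:6]=[CH2:5]>>O=C[C@H:6]1[CH2:4][C:3](C(F)(F)F)=[CH:9][CH2:1][CH2:5]1`?

As drawn, from left to right, this step is a Diels-Alder reaction.

Two bonds form, C1-C5 and C4-C6. C1-C9, C3-C4 and C5-C6, each drawn double on the left, drop to a single bond, and C9-C3 rises to a double bond.

What are the two molecules on the left? The diene `[CH2:1]=[CH:9][C:3](=[CH2:4])C(F)(F)F` is a butadiene with the chain C1, C9, C3, C4, and its two ends, C1 and C4, are methylene carbons. The dienophile `[CH2:5]=[CH:6]C=O` is an aldehyde with the alkene carbons C5 and C6, of which C5 is a methylene carbon.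

What stands on the right? One molecule, the cyclohexene `O=C[C@@H:6]1[CH2:5][CH2:1][CH:9]=[C:3](C(F)(F)F)[CH2:4]1`. Its ring runs from C6 to C4, C3, C9, C1 and C5, and C5 is bonded back to C6.

What do the reacting atoms carry? C3 bears a trifluoromethyl group and no hydrogen, and C9 bears one hydrogen. C6 bears the formyl group and one hydrogen. In the product, C4 stands between the two substituted ring carbons, C3 and C6. C6 has four different substituents there, and the drawing gives it one configuration.

The comparison is of electronic energies in the gas phase; the geometries come from B3LYP-D3(BJ)/def2-SVP and stay the same at both levels; each reaction energy is taken between the separate, relaxed molecules of the two sides. From M06-2X/def2-TZVP to ωB97M-V/def2-TZVP this step's reaction energy goes from -47.0 kcal/mol to -48.9 kcal/mol: the reaction energy shifts by -1.9 kcal/mol. Among the 4,069 steps counted for this class, the shift has a median of -2.7 kcal/mol, eight of ten from -4.1 kcal/mol to -1.8 kcal/mol; this step, one of those counted, lies inside that span. On a further step of the class, the estimate of the reaction energy at ωB97M-V/def2-TZVP is the value at M06-2X/def2-TZVP less 2.7 kcal/mol; the margin is 1.4 kcal/mol, that span's farthest reach from its median; that margin is on the change of level alone. This step by the rule: -47.0 kcal/mol less 2.7 kcal/mol comes to -49.7 kcal/mol, where ωB97M-V/def2-TZVP gives -48.9 kcal/mol; 0.8 kcal/mol apart, inside the margin.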